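`CC(=O)[C@H:1]1[C:9](=O)[O:5][C:3]1=C(C)C`

An acetyl group and one hydrogen sit on C1 of `CC(=O)[C@H:1]1[C:9](=O)[O:5][C:3]1=C(C)C`, and a double bond runs from C3 out of the ring to a carbon carrying two methyl groups. C9, the other ring neighbour of C1, is a carbonyl carbon, and O5 is the ring oxygen, bonded to C9 and to C3. The molecule is a lactone, and its ring has four atoms. It splits into two molecules: C1-C3 breaks and C9-O5 breaks, the two ring bonds that share no atom. On one side, C1-C9 rises to a double bond, giving the ketene `CC(=O)[CH:1]=[C:9]=O`, in which C9 now bears two double bonds, one to C1 and one to its carbonyl oxygen. On the other side, O5-C3 rises to a double bond, giving the ketene `CC(C)=[C:3]=[O:5]`, in which C3 now bears two double bonds, one to O5 and one to the carbon with the two methyl groups.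

We have computed 54 reactions of this reaction's class ourselves and counted them into a card (the numbers of one class's reactions, counted together); as drawn, each of them is a [2+2] cycloreversion of a 4-alkylidene beta-lactone to two ketenes; all of them start from a beta-lactone with no group at position 3 and an exocyclic double bond at position 4 whose outer carbon bears either one group or methyl and a second group, a 4-isopropylidene beta-lactone with one group at position 3, or a 4-methylene beta-lactone with methyl and a second group at position 3. All energies here are electronic, at ωB97M-V/def2-TZVP//B3LYP-D3(BJ)/def2-SVP in the gas phase, and a barrier is measured from the minimum at the reactant end of the path. From 45.1 kcal/mol to 54.1 kcal/mol run the middle eight tenths of the card's barriers; the median of all is 49.7 kcal/mol. How far the median of the others carries as an estimate, the members show: left out in turn and given it, they are missed by 2.6 kcal/mol on the mean; for 52% of them it lies within two kcal/mol. Estimated from the other members alone, this reaction's barrier is 49.6 kcal/mol. This reaction's calculated barrier is 53.1 kcal/mol. Against the card's middle eight tenths this barrier lies inside the span. 3.5 kcal/mol too low: so the estimate came out, a miss larger than the card's mean error of 2.6 kcal/mol. At the saddle point, for C1-C3 eight of ten of the card's reactions have 1.61 Å to 1.77 Å, the card estimates 1.65 Å, and the calculation gives 1.69 Å; for C9-O5 eight of ten of the card's reactions have 2.32 Å to 2.46 Å, the card estimates 2.41 Å, and the calculation gives 2.44 Å.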